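The trifluoromethoxy member: `C/[CH:8]=[CH:7]/OC(F)(F)F.Fc1c(F)c(F)c([C:2](=[O:3])[O:5][OH:6])c(F)c1F>>C[C@@H:8]1[C@@H:7](OC(F)(F)F)[O:6]1.Fc1c(F)c(F)c([C:2]([OH:3])=[O:5])c(F)c1F`

The methyl member: `C/[CH:8]=[CH:7]/C.Fc1c(F)c(F)c([C:2](=[O:3])[O:5][OH:6])c(F)c1F>>C[C@@H:8]1[C@@H:7](C)[O:6]1.Fc1c(F)c(F)c([C:2]([OH:3])=[O:5])c(F)c1F`

Taken from left to right as drawn, the one reaction is an epoxidation of an alkene by a peracid (the Prilezhaev reaction) and so is the other.

One group is swapped between the two reactions: the group on C7 is trifluoromethoxy in the trifluoromethoxy member and methyl in the methyl member. The left-hand side of each reaction holds two molecules: an alkene with its double bond between C7 and C8, and a peracid whose benzene ring carries five fluorines. In the peracid, the ring is joined to C2, which bears O3 as its carbonyl oxygen and also O5; O5 is joined to O6, and O6 to H6. The right-hand side of each reaction holds an epoxide, a ring of three atoms, and a carboxylic acid with the fluorinated ring of the peracid.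

In both members, C8-O6 and C7-O6 form, and these two new bonds close the epoxide on O6. H6-O3 forms as well, while O6-H6 and O6-O5 break. C8-C7 drops to a single bond. O5-C2 rises to a double bond, and C2-O3 drops to a single bond.

The changed group sits directly on C7, one of the atoms whose bonds change: on a carbon of the double bond on the left, on a carbon of the epoxide on the right. In the trifluoromethoxy member an oxygen joins the group to C7, and the three fluorines stand on the carbon beyond that oxygen. In the methyl member the group's carbon is joined straight to C7.

Which member has the lower, that is the more negative, reaction energy is said only for differences above 1.0 kcal/mol; the four reaction energies are electronic energies, computed for the gas phase; reactants and products keep the structures optimised at B3LYP-D3(BJ)/def2-SVP, at whichever level their energy is computed; either member's reaction energy is a difference between the separate, relaxed molecules of the two sides: right-hand side less left-hand side.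

The trifluoromethoxy member has a reaction energy of -53.4 kcal/mol at B3LYP/def2-SVP, the methyl member one of -51.9 kcal/mol; the trifluoromethoxy member's reaction energy is the lower of the two, by 1.5 kcal/mol.

For the reaction energy at B3LYP-D3(BJ)/def2-SVP the calculation returns -53.3 kcal/mol for the trifluoromethoxy member and -51.8 kcal/mol for the methyl member; the difference comes to 1.5 kcal/mol, and the lower value belongs to the trifluoromethoxy member.

Subtracting the trifluoromethoxy member's reaction energy from the methyl member's gives the energy of a formal exchange: the methyl member's reaction forwards, the trifluoromethoxy member's backwards.

On going from B3LYP/def2-SVP to B3LYP-D3(BJ)/def2-SVP the reaction energy of the trifluoromethoxy member shifts by +0.1 kcal/mol, the one of the methyl member by +0.1 kcal/mol; the difference is +1.5 kcal/mol both times: unchanged to the tenth.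

In this class, where 570 pairs of 412 reactions are counted, one reaction energy shifts by 0.1 kcal/mol and a pair's difference by 0.1 kcal/mol (median sizes); in eight pairs out of ten the difference changes by 0.2 kcal/mol at most; ranking is possible at B3LYP/def2-SVP for 315 pairs: at B3LYP-D3(BJ)/def2-SVP the ranking comes out the same in 309, opposite in none, too close to call in 6; that count includes this pair.

On a further pair from this class, estimate the difference at B3LYP-D3(BJ)/def2-SVP by the one at B3LYP/def2-SVP; eight times out of ten the two lie within 0.2 kcal/mol; in 309 of the 315 ranked pairs the lower member stays the same; single reaction energies are shifted no more than differences in this class: 0.1 kcal/mol against 0.1 kcal/mol in the median; the 0.2 kcal/mol reflects how the differences scatter, not how accurate either level is.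

The rule holds exactly here: the difference is the same to the tenth at both settings; at B3LYP/def2-SVP as at B3LYP-D3(BJ)/def2-SVP, the lower reaction energy belongs to the trifluoromethoxy member.

How often such an estimate holds was counted on some computed cases of the class; for further cases it may hold less often.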